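I have one step in front of me, and I write it out: `c1(ccc(cc1)Cl)-c1nc(CCCC[C@H]2CO[C@@](OC2)(C)[C@]([NH+:6]2CCCC2)(OC)[O-:10])c(o1)C.c1ccc[nH:9][c:4]1=[O:3]>>c1(CCCC[C@H]2CO[C@](OC2)([C@]([N:6]2CCCC2)(OC)[OH:10])C)c(oc(n1)-c1ccc(cc1)Cl)C.c1ccc[n:9][c:4]1[OH:3]`.

The forecaster reasoned that in the gas phase separated charges on nearby atoms would be poorly stabilised.

Now I read the drawing myself. N6 bears a positive charge and carries H6. O10 bears a negative charge. Both sit on the one carbon that also holds the methoxy group and the ring with two oxygens. The pyridone carries H9 on N9 and has O3 on C4. Two bonds form, O10-H9 and H6-O3. Two bonds break, N6-H6 and N9-H9. On the right, O3 carries the former H6 and N9 bears no hydrogen. On the right, N6 bears no charge and O10 carries the former H9.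

What happens here is a proton relay via 2-pyridone which converts a zwitterionic tetrahedral adduct into the neutral form.

I take up the forecaster's reasoning again. The forecaster judged O10 an exceptionally strong base. The forecaster judged the ammonium at N6 a fairly strong acid. It assumed that the partners would lie ready, with short contacts from H9 to O10 and from H6 to O3. It reasoned that little heavy-atom movement would be needed. From these points the forecaster inferred a figure for the barrier.

The forecaster reasoned that the strong base would pull on the proton bound to N9. It expected N9-H9 to be clearly stretched at the saddle point. The forecaster thought O3 a weak base. It reasoned that H6 would move to O3 only once O3 gained negative charge from the departing H9. H6-O3 should stay long at the transition state, closer to a contact than to a formed bond.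

I turn to the calculation, one item at a time.

Behind energies and coordinates stands OrbMol v2, which is a neural network potential. Barriers count from the reactant-side minimum, as gas-phase electronic energy; in that minimum the molecules form one complex.

First question: how high is the climb? The computation shows a 3.8 kcal/mol barrier. The blind guess of 3.0 kcal/mol for the barrier was 0.8 kcal/mol too low. Next comes a reaction energy of -1.7 kcal/mol, between the path's two minima, where the products lie together as one complex. The start is one located arrangement of the partners, in one conformer, which need not be the lowest.

Now H9. Where does it sit between N9 and O10? The reactant has N9-H9 of length 1.06 Å at the path's start. The saddle point has an N9-H9 length of 1.36 Å at the saddle point. The forecast of 1.22 Å for N9-H9 proved 0.14 Å too short. The other bond on H9 comes next. The saddle point has an O10-H9 distance of 1.15 Å in the transition state. The product has O10-H9 at 0.99 Å in the path's last minimum.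

Which proton do I look at now? H6, the one on N6. The reactant has N6-H6 at 1.04 Å at the path's start. The saddle point has an N6-H6 length of 1.09 Å at the transition state. N9-H9 at the transition state, 1.36 Å, is longer than N6-H6, 1.09 Å.

I want a second measure of each bond. Bond orders are Wiberg values, by GFN2-xTB. For H9 I read N9-H9 with a bond order of 0.35 at the saddle point and O10-H9 with a bond order of 0.52. For H6 I read N6-H6 with a bond order of 0.71 and H6-O3 with a bond order of 0.18. In the pyridone ring the saddle point also shows O3-C4 with a bond order of 1.40.

One length remains, the bond that forms between H6 and O3. The product has H6-O3 at 1.01 Å at the end of the path. The saddle point has H6-O3 of length 1.52 Å in the transition state. The forecast of 1.45 Å for H6-O3 turned out 0.07 Å too short. The potential was fitted to ωB97M-V in def2-TZVPD. To agree with DFT on steps of this kind, the energy of the saddle point was lowered by three tenths of a kcal/mol. Zero-point energy is left out of the electronic energies, and a hydrogen moves in this step.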